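`C[Si:4](C)(C)[C@@H:6]1[CH:2]=[CH:1][CH:5]=[C:8]1c1ccco1>>C[Si:4](C)(C)[C@:8]1(c2ccco2)[CH:6]=[CH:2][CH:1]=[CH:5]1`

`C[Si:4](C)(C)[C@@H:6]1[CH:2]=[CH:1][CH:5]=[C:8]1Cl>>C[Si:4](C)(C)[C@:8]1(Cl)[CH:6]=[CH:2][CH:1]=[CH:5]1`

The two reactions drawn here belong to one class: read from left to right, each is a [1,5]-sigmatropic shift of a silyl group around a cyclopentadiene ring.

What stays the same in both reactions is the frame: a cyclopentadiene ring of five carbon atoms with a trimethylsilyl group on its one saturated ring carbon, and the reacting atoms carry the same labels in the 2-furyl member and in the chloro member. In each reactant, Si4 is bonded to C6, which also carries a hydrogen atom and is joined to the ring atoms C2 and C8. The Si4-C6 bond breaks and the Si4-C8 bond forms. Within the ring, C6-C2 rises to a double bond, C5-C1 rises to a double bond, C1-C2 drops to a single bond and C8-C5 drops to a single bond. The one group that differs stands on C8: a furan ring joined through the carbon next to its oxygen atom in the 2-furyl member, a chlorine atom in the chloro member. C8 is the atom that gains the bond to silicon, which places the changed group directly on a reacting atom. Each product is a cyclopentadiene whose saturated ring carbon is C8, bearing both the trimethylsilyl group and the changed group, while C6 keeps its hydrogen atom.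

Electronic energy and the gas phase apply to every barrier here; the two barriers have the same kind of zero: the reactant at its lowest located minimum; both levels use one set of geometries, optimised at B3LYP-D3(BJ)/def2-SVP; which barrier is the lower is said only for gaps over 1.0 kcal/mol. For the 2-furyl member the barrier at B3LYP/def2-SVP is 18.6 kcal/mol, for the chloro member it is 19.9 kcal/mol; between the two lies a gap of 1.3 kcal/mol, the 2-furyl member being the lower. At B3LYP-D3(BJ)/def2-SVP the barrier is 17.4 kcal/mol for the 2-furyl member and 19.0 kcal/mol for the chloro member: the 2-furyl member has the lower barrier, by 1.6 kcal/mol. From B3LYP/def2-SVP to B3LYP-D3(BJ)/def2-SVP the 2-furyl member's barrier moves by -1.2 kcal/mol and the chloro member's by -0.9 kcal/mol; the gap, the chloro member's barrier less the 2-furyl member's, goes from +1.3 kcal/mol to +1.6 kcal/mol: a move of 0.3 kcal/mol. Across 132 counted pairs of 107 reactions in this class, by size, the median move is 0.8 kcal/mol for a barrier and 0.4 kcal/mol for a gap, and eight gaps of ten move by 0.6 kcal/mol or less; among the 102 pairs with a called gap at B3LYP/def2-SVP the order is the same at B3LYP-D3(BJ)/def2-SVP for 94, the other way round for none and too close to call for 8; this pair is among those counted. Turning to a further pair of the class, the gap at B3LYP-D3(BJ)/def2-SVP is usually found within 0.6 kcal/mol of the gap at B3LYP/def2-SVP; the barriers themselves move at least twice as far: 0.8 kcal/mol in the median against 0.4 kcal/mol; the 0.6 kcal/mol comes from the spread of the gaps' moves and says nothing of the error of either level. This pair's own move of the gap, 0.3 kcal/mol, lies within the 0.6 kcal/mol that covers eight cases of ten; the pair's order holds: the 2-furyl member has the lower barrier at B3LYP/def2-SVP and at B3LYP-D3(BJ)/def2-SVP.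

How often such an estimate holds was counted on some computed cases of the class; for further cases it may hold less often.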